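Student: What has to happen in `C[Si](C)(C)C[C:3]1=[CH:6][CH:1]=[CH:7][C@@H:9]1[SiH3:5]>>C[Si](C)(C)C[C:3]1=[CH:9][C@@H:7]([SiH3:5])[CH:1]=[CH:6]1`, and how high is the barrier?

Tutor: Start at silicon, where one bond forms and one breaks: Si5-C7 forms and Si5-C9 breaks. Everything else in the step hangs on that pair, so let us read the structures atom by atom.

Take the left side. The ring has five carbons, and going round it you meet C3, C6, C1, C7 and C9, with C9 joined back to C3. C3 bears the trimethylsilylmethyl group, and that group stays on C3 throughout. C9 is the one saturated ring carbon, and it carries the silyl group and one hydrogen. The two double bonds of the ring lie between C3 and C6 and between C1 and C7. C7 is a direct neighbour of C9, so silicon only has to pass to the adjacent ring carbon.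

Now take the right side. C7 is the saturated ring carbon, and it carries the silyl group and one hydrogen. C9 has lost silicon and keeps its hydrogen. A saturated carbon can take no double bond, so the double bonds of the ring have to change places as well. C9-C3 rises to a double bond. C6-C3 drops to a single bond. C1-C6 rises to a double bond. C7-C1 drops to a single bond.

Count what results and you again find a five-carbon ring with two double bonds, one saturated carbon and the same atoms, so the two sides are isomers. C3 still has one double bond, now shared with C9. The drawing gives us the bonds, and the height of the step is a matter for the calculation.

Energies are electronic, at B3LYP-D3(BJ)/def2-SVP; the barrier is counted from the minimum at the reactant end of the path; each number in a solvent rests on single points at the gas-phase geometries and is set against the gas phase; 0.5 kcal/mol or less counts as about the same. For the passage of Si5 from C9 to C7 the calculation finds a barrier of 15.1 kcal/mol in the gas phase. The conductor-like model lowers the barrier by 0.1 kcal/mol in acetonitrile and leaves it unchanged to the tenth of a kcal/mol in toluene: both count as about the same as in the gas phase. SMD lowers the barrier by 0.1 kcal/mol in acetonitrile and lowers it by 0.1 kcal/mol in toluene: both count as about the same as in the gas phase. For each solvent the two continuum models, the conductor-like one and SMD, give barriers within 0.5 kcal/mol of each other. Charges are IAO charges. The labelled atoms are the five ring carbons C1, C3, C6, C7 and C9 and the silicon Si5 of the silyl group, and at them Si5-C7 forms, Si5-C9 breaks, C9-C3 rises to a double bond, C1-C6 rises to a double bond, C7-C1 drops to a single bond and C6-C3 drops to a single bond. Signs aside, the labelled atoms bear about as much charge at the transition state as at the reactant end of the path. In every 100 steps computed alike whose labelled atoms bear about as much charge, signs aside, at the transition state, acetonitrile in the conductor-like model lowers the barrier in 51, raises it in 16 and leaves it about the same in 33: this step belongs to the 33 with about the same barrier; in SMD acetonitrile leaves this step's barrier about the same.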